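`C[C:3](=[O:4])[CH:6]=[C:2]=[O:9].c1coc([C:8]#[CH:1])c1`

O4-C1 and C2-C8 are the two bonds that have to be made, and none has to be broken, in the reaction `C[C:3](=[O:4])[CH:6]=[C:2]=[O:9].c1coc([C:8]#[CH:1])c1>>C[c:3]1[o:4][cH:1][c:8](-c2ccco2)[c:2](=[O:9])[cH:6]1`. The step drawn here, read from left to right, is a [4+2] cycloaddition of an alpha-oxoketene with an alkyne to a 4H-pyran-4-one. In the alpha-oxoketene `C[C:3](=[O:4])[CH:6]=[C:2]=[O:9]`, C3 bears a methyl group and the ketone oxygen O4 and is joined to C6, which carries one hydrogen; C6 is doubly bonded to the ketene carbon C2, and C2 is doubly bonded to O9. The alkyne `[CH:1]#[C:8]c1ccco1` is a terminal one: C1 carries a hydrogen, and C8 carries a furan ring through the ring carbon next to the furan oxygen. O4-C1 joins the ketone oxygen to the terminal alkyne carbon, and C2-C8 joins the ketene carbon to the inner alkyne carbon. In the product `C[c:3]1[cH:6][c:2](=[O:9])[c:8](-c2ccco2)[cH:1][o:4]1`, O4, C1, C8, C2, C6 and C3 make up a six-membered ring. O4-C3 drops to a single bond, C6-C2 drops to a single bond, and C3-C6 rises to a double bond. C1-C8, a triple bond in the alkyne, stands as a double bond in the ring. The barriers told here are electronic energies, all at B3LYP-D3(BJ)/def2-SVP; nothing was optimised in a solvent model: the gas-phase geometries are kept, and the energy in such a model is computed on them as they are; every barrier is taken from the separated molecules. This step has a barrier of 16.3 kcal/mol in the gas phase and one of 19.4 kcal/mol in a conductor-like polarizable continuum model of acetonitrile; the shift with the change of medium is +3.1 kcal/mol. With 277 steps of this class counted, the median of the shifts is +2.6 kcal/mol, and +1.4 kcal/mol to +3.3 kcal/mol is the span of eight in ten; this step is one of the counted; it lies within that span. When a further step of the class is taken up, its barrier in the gas phase plus 2.6 kcal/mol stands for the one in the conductor-like model of acetonitrile, the margin being 1.2 kcal/mol (so far does the span reach from its median); the margin tells how well the one medium's barrier can stand in for the other's, nothing on the continuum model's accuracy. With this step's own numbers the rule reads 16.3 kcal/mol plus 2.6 kcal/mol, or 18.9 kcal/mol, while the conductor-like model of acetonitrile gives 19.4 kcal/mol, so that 0.5 kcal/mol lies between the two, inside the margin; without the 2.6 kcal/mol of the rule the gap is 3.1 kcal/mol. B3LYP-D3(BJ)/def2-SVP puts this step's gas-phase barrier too low: on the same geometries ωB97M-V/def2-TZVP gives 24.0 kcal/mol.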